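Which groups sit at the reacting atoms of `C[C:6]#[N+:10][CH-:1][C:2](C(F)(F)F)=[C:5](C)[CH3:7]>>C/[CH:6]=[N:10]/[CH:1]=[C:2](/C(F)(F)F)[C:5](C)=[CH2:7]`? In `C[C:6]#[N+:10][CH-:1][C:2](=[C:5](C)[CH3:7])C(F)(F)F` the nitrile carbon C6 bears a methyl group and a triple bond to N10, which carries the formal positive charge. N10 is joined to C1, a carbon with one hydrogen and the formal negative charge. C1 is bonded to C2, and C2 bears the trifluoromethyl group and a double bond to C5. C5 bears a second methyl group and the methyl carbon C7, which holds H7.

As drawn, from left to right, this step is a [1,6] shift of hydrogen from a methyl group, cis to the dipole on the far carbon of the vinyl group, to the nitrile carbon of a C-vinyl nitrile ylide, giving a 2-azatriene.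

Which bonds change? The bond H7-C7 breaks and the bond H7-C6 forms. In the carbon chain, C5-C2 drops to a single bond, C2-C1 rises to a double bond, and C7-C5 rises to a double bond.

What is new in the product? The formal charges are gone from `[CH2:7]=[C:5](C)/[C:2](=[CH:1]\[N:10]=[CH:6]\C)C(F)(F)F`, where C6 bears the former H7 and a double bond to N10, and C7 is a methylene end.

The class here is one where one molecule passes through the saddle point; the barriers stand above the reactant at its lowest located minimum, and B3LYP-D3(BJ)/def2-SVP, gas phase, supplied energies, geometries and harmonic frequencies. At absolute zero the vibrations still hold energy, the zero-point energy; its change up to the saddle point corrects the electronic barrier. The correction of -2.1 kcal/mol carries this step's electronic barrier, 9.0 kcal/mol, to the barrier with zero-point energy, 6.9 kcal/mol. In the 166 steps counted for this class the median correction is -2.2 kcal/mol, four in five from -2.5 kcal/mol to -2.0 kcal/mol; this step's correction lies inside that range. Expect a further step's barrier with zero-point energy to be its electronic barrier less 2.2 kcal/mol, with a margin of 0.3 kcal/mol, as in at least four of five counted steps of the class. Applied here the rule yields 6.8 kcal/mol, the calculation 6.9 kcal/mol; that leaves 0.1 kcal/mol, which is inside the margin.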